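How high is the barrier when a ring nitrogen of an amide turns about its bond to the carbonyl carbon? The answer begins with the drawings: `O=C(N1CCCC1)[C@@H:2]1CC[CH2:3][N:5]1[C:6](=[O:1])[CH:7]1Cc2ccccc2[CH2:4]1`, molecule A, and `COc1cc2c(=O)n(-c3cccc(N(C)C)c3)c[c:10]([C:8]([N:9]3[CH2:12]CCC[C@H:13]3C)=[O:11])c2cc1OC`, molecule B. The step, each time, is a turn about the carbon-nitrogen bond of a tertiary amide. In each drawing a carbonyl carbon is bonded to a ring nitrogen, and that nitrogen carries a ring methylene carbon and a ring carbon with a substituent: C3 and C2 in molecule A, C12 and C13 in molecule B. At the moving part the two drawings also differ. N5 belongs to a five-membered ring, and C2 holds a further amide carbonyl group, whose nitrogen lies in a second five-membered ring. N9 belongs to a six-membered ring, and C13 holds a methyl group. C6 is bonded to C7, a saturated carbon of a five-membered ring fused to benzene, whereas C8 is bonded to C10, an aromatic-ring carbon of a fused bicyclic system. The origin of both geometries and energies is OrbMol v2, which is a neural network potential. At the start C2 of molecule A stands on the side of O1, and at the end C3 does; at the start C12 of molecule B stands on the side of O11, and at the end C13 does. Values are gas-phase electronic energy, measured from the starting minimum. The calculation gives a 17.4 kcal/mol barrier for molecule A and a 12.3 kcal/mol barrier for molecule B. One starting conformer of each molecule was followed. The dihedral angle O1-C6-N5-C3 of molecule A reads 62° at the saddle, against about -175° at the start and about 0° at the end; at the start the torsion angle O1-C6-N5-C2 of molecule A is about -10°, at the transition state -62°, at the end about 180°. At the transition state C2 and C3 of molecule A straddle the carbonyl plane and lean toward O1. C6-N5 of molecule A goes from 1.35 Å at the start to 1.43 Å in the transition structure and to 1.36 Å at the end; the sum of the three bond angles at N5 of molecule A moves from 358° through about 335° in the transition state to 360°. At the saddle point C6-O1 of molecule A comes to 1.21 Å; it is 1.23 Å at the start and 1.22 Å at the end; C6-C7 of molecule A moves from 1.52 Å through 1.53 Å in the transition state to 1.52 Å. The group joined through C6-C7 of molecule A turns as well: at the saddle point the dihedral angle N5-C6-C7-C4 of molecule A comes to -146°; it is about 165° at the start and about -60° at the end. The end minus the start of molecule A comes to 0.9 kcal/mol, and the two count as level. OrbMol v2 stands in for ωB97M-V with def2-TZVPD. At the start C8-N9 of molecule B is 1.37 Å, at the saddle point 1.44 Å, at the end 1.37 Å. The group joined through C10-C8 of molecule B turns as well. A single way over the top was found per molecule, and others may exist. End minus start of molecule B comes to 0.6 kcal/mol, and the two count as level. From molecule B to molecule A the barrier goes up by 5.1 kcal/mol. The axis is the same in both, a carbonyl carbon bonded to a ring nitrogen, but beyond it molecule A carries a fused benzene ring and a further amide, and molecule B carries two methoxy groups, a ring carbonyl and a phenyl ring bearing a dimethylamino group. The molecules differ in more than the groups next to the axis.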